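The problem as set: for `N[CH:4]1[CH2:1][CH:9]1[CH:6]=O>>N/[CH:4]=[CH:9]/[CH2:1][CH:6]=O`, how high is the barrier, and what is the reaction energy? The convention of the answer comes next.

The saddle point and the energies are the RGD1 data set's: electronic energies at B3LYP-D3/TZVP in the gas phase, each side as the set optimised it. The set assigned the saddle point to this reaction with a trained classifier and reports no path followed from it at a DFT level. Bond orders (Wiberg, IAO basis) and IAO charges are ours, at B3LYP-D3(BJ)/def2-SVP on the set's geometries.

I read the structures. The reactant `N[CH:4]1[CH2:1][CH:9]1[CH:6]=O` is a three-membered ring of C4, C1 and C9. C4 bears the amino group. C9 bears the formyl carbon C6. The product `N/[CH:4]=[CH:9]/[CH2:1][CH:6]=O` is an open chain. So I list the changes. C4-C1 breaks. C9-C6 breaks. C1-C6 forms. C4-C9 rises to a double bond. The formyl group changes its neighbour, and the reacting atoms make a ring of four.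

What kind of saddle point? The forecaster reasoned that the amino group would steady positive charge on C4 as C4-C1 stretches. It reasoned that the carbonyl group would take up negative charge from C1. The forecaster pictured C6 bridging C9 and C1, so C1-C6 should be only partly made while C4-C1 should be largely gone. An acyl shift through such a bridge was thought to be costly, but the two groups should ease the cost.

I commit to the geometry. The calculation gives C4-C1 measuring 2.29 Å at the transition state. On that length: the forecast of 2.20 Å for C4-C1 came out 0.09 Å too short, which counts as a hit. The calculation gives C1-C6 measuring 1.81 Å. On this one: the forecast of 2.15 Å for C1-C6 came out 0.34 Å too long.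

How far has each bond come? C4-C1 stands at 70% of its change in bond order, and C1-C6 stands at 56% of its change in bond order. For the old formyl bond, C9-C6 stands at 12% of its change in bond order. The calculation also gives a synchronicity of 0.63 at the transition state.

Now the height. The calculation gives a barrier of 59.6 kcal/mol above the reactant. On the barrier: the blind forecast of 38.0 kcal/mol for the barrier came out 21.6 kcal/mol too low.

Next the balance between the two sides. The calculation gives a reaction energy of -10.7 kcal/mol. For the way back it gives a reverse barrier of 70.3 kcal/mol above the product.

Answer: a barrier of 59.6 kcal/mol above the reactant at B3LYP-D3/TZVP; a reaction energy of -10.7 kcal/mol at B3LYP-D3/TZVP.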